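Two bonds have to be made in `O=[C:2]=[CH:8]F.Fc1cc(F)cc([CH:7]=[O:4])c1>>O=[C:2]1[C@@H:8](F)[C@H:7](c2cc(F)cc(F)c2)[O:4]1`: C8-C7 and C2-O4. Two others stay in place with a change of order: C8-C2 drops to a single bond, and C7-O4 drops to a single bond. Nothing is cut outright, and no atom leaves.

The ketene `O=[C:2]=[CH:8]F` brings C2 and C8. C2 is its central carbon, double-bonded on one side to an unlabelled oxygen and on the other to C8, and C8 carries one fluorine and one hydrogen. The aldehyde `[O:4]=[CH:7]c1cc(F)cc(F)c1` brings C7 and O4. C7 is the aldehyde carbon, bonded to one hydrogen and to a benzene ring, O4 is the oxygen double-bonded to it, and the ring carries two fluorine atoms, each meta to C7.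

Reading the labels across the arrow gives the pairing: C8 of the ketene meets C7 of the aldehyde, and C2 of the ketene meets O4. Each partner gives up one double bond and supplies two ring atoms.

The product `O=[C:2]1[O:4][C@@H:7](c2cc(F)cc(F)c2)[C@@H:8]1F` is a beta-lactone. Its four-membered ring holds three carbons and one oxygen: two of the carbons come from the ketene, while the third carbon and the oxygen come from the aldehyde. In the product, C2 is the carbonyl carbon of the lactone, still double-bonded to the unlabelled oxygen and now single-bonded to O4 and C8. C8 carries the fluorine and a hydrogen, and C7 carries the difluorophenyl group and a hydrogen. Both C7 and C8 are stereocentres as drawn, and neither is one in the reactants. Every species in the scheme is drawn neutral, with no formal charge on any atom. The calculation links the complex of the two partners to the lactone by a single saddle point. How high does that saddle point stand above the complex?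

Each number in a solvent rests on single points at the gas-phase geometries, in electronic energy at B3LYP-D3(BJ)/def2-SVP, and is set against the gas phase; the barrier is counted from the complex of the two partners; up to 0.5 kcal/mol counts as about the same. For the step as drawn, the calculation gives a barrier of 13.5 kcal/mol in the gas phase. With the conductor-like model, acetonitrile lowers the barrier by 2.6 kcal/mol; toluene lowers it by 1.2 kcal/mol. With SMD, acetonitrile lowers the barrier by 3.3 kcal/mol; toluene lowers it by 1.6 kcal/mol. The two continuum models part most for acetonitrile: SMD gives a barrier 0.7 kcal/mol lower than the conductor-like model. The charges are IAO charges. The labelled atoms are, as drawn, C2 and C8 of the ketene and C7 and O4 of the aldehyde; C8-C7 and C2-O4 form, and C8-C2 and C7-O4 each drop to a single bond. At the transition state the labelled atoms bear about as much charge, signs aside, as at the reactant end of the path. Take 100 steps computed alike whose labelled atoms bear about as much charge, signs aside, at the transition state: acetonitrile in the conductor-like model lowers the barrier in 54 of them, leaves it about the same in 33 and raises it in 13; this step is among the 54 with the lower barrier; in SMD acetonitrile lowers this step's barrier.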